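`[H]/N=[CH:8]\[O:6]/[CH:4]=N/[H]`

Next to the reacting atoms stand two imine groups, one on C4 and one on C8, in `[H]/N=[CH:8]\[O:6]/[CH:4]=N/[H]>>N=[CH2:8].N=[C:4]=[O:6]`. In this step a carbon-hydrogen bond forms, a carbon-hydrogen bond breaks, a carbon-oxygen bond breaks and a carbon-oxygen single bond becomes a double bond; the steps of its class, steps that start from one molecule, taken from two public data sets and computed anew, all share this pattern of bonds between the same elements. The sorting looks at the changing bonds and at which of them share an atom, at nothing beyond in the molecule; the members hold up to 9 non-hydrogen atoms. The reactant is one open chain of five non-hydrogen atoms, in the order nitrogen, C8, O6, C4, nitrogen, and O6, its only oxygen, links the two imine carbons through single bonds. C4 and C8 each carry one hydrogen, and the one on C4 is H4. Each nitrogen carries one hydrogen of its own. No ring is drawn in the reactant, and no atom is drawn with a formal charge. In this step H4 leaves C4 for C8: C4-H4 breaks and C8-H4 forms. C8-O6 breaks as well, which cuts the chain in two, and C4-O6 rises to a double bond. At the saddle point the reacting atoms C4, O6, C8 and H4 form a ring of four atoms. The two products are methanimine, in which C8 now bears two hydrogens, and isocyanic acid, in which C4 bears no hydrogen and stands between double bonds to nitrogen and to O6. Geometries from B3LYP-D3(BJ)/def2-SVP; on them electronic energies in the gas phase, barriers from the minimum at the reactant end of the path. This step's barrier is 74.1 kcal/mol at M06-2X/def2-TZVP and 72.5 kcal/mol at ωB97M-V/def2-TZVP: it moves by -1.6 kcal/mol. Among the 64 steps of its class computed alike the median move is -2.3 kcal/mol; between -2.9 kcal/mol and -1.5 kcal/mol lie eight of ten: this step lies inside that span. To estimate the barrier at ωB97M-V/def2-TZVP of a next step computed alike, take its barrier at M06-2X/def2-TZVP, add the median of the class and keep 0.8 kcal/mol as allowance; eight of ten or more of the counted steps lay inside. Two distances for this step: 1.6 kcal/mol between its barriers at M06-2X/def2-TZVP and at ωB97M-V/def2-TZVP as they stand, 0.7 kcal/mol once the median is added (71.8 kcal/mol): the latter is within the allowance. This step belongs to the 64 steps counted.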